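Question: how does the amino diene `C=CC(=C)N` add to `N=C=O` to give `[H]/N=C(/C=C)CC(N)=O`, which bonds change on the way, and how high is the barrier?

Start with the drawn structures, `C=C[C:8](=[CH2:5])[NH2:3].O=[C:7]=[NH:4]>>[H]/[N:3]=[C:8](/C=C)[CH2:5][C:7](=O)[NH2:4]`. In the first partner C8 carries three groups: a vinyl group, the terminal methylene carbon C5 through a double bond, and the amino nitrogen N3, which bears H3. In the second partner C7 sits between an oxygen and the nitrogen N4, with a double bond to each. In the product C5 is a methylene group between C8 and C7, N3 is an imine nitrogen, and N4 belongs to a primary amide. Two bonds form, C5-C7 and N4-H3, and one bond breaks, N3-H3. The double bonds C5-C8 and C7-N4 drop to single bonds, and C8-N3 rises to a double bond. The reacting atoms C5, C8, N3, H3, N4 and C7 make up a ring of six atoms at the transition state.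

What would one expect from these structures alone? The forecaster reasoned that the lone pair on N3 pushes electron density through C8 to C5, and it reasoned that C7 is an electrophilic carbon between two heteroatoms. It thought that carbon-carbon bond formation would come first and that the proton would cross only afterwards, so the path should show two stages over one transition state. The forecaster pictured the proton move as a tight one, so the loss of the bond to N3 and the gain of the bond to N4 should go together. The forecaster judged both partners reactive and the proton well placed by the ring, yet it thought that charge separation and rehybridisation would cost energy. The transition state was expected to be central.

Now the path itself. Two conventions come in here: barriers are counted from the complex of the two partners; unless something else is named they are given in electronic energy, in the gas phase, at B3LYP-D3(BJ)/def2-SVP, and bond orders are Wiberg bond orders in the IAO basis. Look at the two carbons and at H3 on the way up: 25% into the stretch of the path in which the bonds change, the electronic energy at B3LYP-D3(BJ)/def2-SVP in the gas phase stands at 22.2 kcal/mol above the complex of the two partners; C5-C7 is 2.07 Å long (bond order 0.30), N4-H3 is 2.08 Å long (0.05), N3-H3 is 1.03 Å long (0.84). The top of the path is a 29.4 kcal/mol barrier in electronic energy above the complex of the two partners at B3LYP-D3(BJ)/def2-SVP in the gas phase. Beside it stands a 34.5 kcal/mol barrier in electronic energy above the complex of the two partners at ωB97M-V/def2-TZVP//B3LYP-D3(BJ)/def2-SVP in the gas phase. On the height, the blind forecast of 17.0 kcal/mol for the barrier in electronic energy above the complex of the two partners at B3LYP-D3(BJ)/def2-SVP in the gas phase was 12.4 kcal/mol too low. Where is that top? The transition state lies at 58% of the stretch of the path in which the bonds change. The blind forecast that the transition state would be central holds: judged by how far the bond changes have come, the transition state is central.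

Next comes the sequence of carbon bond and proton. In the calculation, along the path N4-H3 lags behind C5-C7. Regarding the number of stages, the blind forecast that the path would run in two stages does not hold: along the path the bonds change in one stage. For the two bonds to H3, the forecast that the two bonds would change together along the path is left without a verdict here. What remains is to see where H3 and the two carbons stand at the product end: 97% into the stretch of the path in which the bonds change, the electronic energy at B3LYP-D3(BJ)/def2-SVP in the gas phase stands at 3.7 kcal/mol below the complex of the two partners; C5-C7 is 1.60 Å long (bond order 0.89), N4-H3 is 1.02 Å long (0.84), N3-H3 is 1.82 Å long (0.06).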